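`c1cccc(c1)/N=N\c1ccc(N2CC[N:6](CC2)[C@H:5]2[CH2:7][CH2:9][C@H:8]([CH2:1][CH2:4]2)[c:2]2cccc[cH:3]2)cc1`

Look first at what hangs on the ring: at C5 a piperazine ring holds on through N6, and its far nitrogen carries a benzene ring that leads through a nitrogen-nitrogen double bond to a phenyl ring, while at C8 a phenyl ring holds on through C2. `c1cccc(c1)/N=N\c1ccc(N2CC[N:6](CC2)[C@H:5]2[CH2:7][CH2:9][C@H:8]([CH2:1][CH2:4]2)[c:2]2cccc[cH:3]2)cc1` Your moving part is the carbon ring C5-C7-C9-C8-C1-C4, with C5 and C8 across from each other. What does it do? What happens here is a cyclohexane ring moving out of its chair. In the chair, N6 on C5 is axial and C2 on C8 is equatorial. Behind the coordinates and energies stands a neural network potential, OrbMol v2.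

The forecaster read the two groups on C5 and C8 as cis and took the axial N6 as the main source of strain in the chair, pressed against the axial hydrogens of the ring. The phenyl on C8 looked comfortable where it sat, and the forecaster judged this the better of the two chairs, with phenyl claiming the equatorial site a little more firmly than the amine. The forecaster then started from the bare cyclohexane ring and added this axial strain to the starting chair. Much of it seemed likely to go as the ring twisted, with C5 swinging its nitrogen outward while C8 kept the phenyl out of the way. A cis pair across the ring looked well suited to a twist-boat, where both groups could avoid flagpole contacts. On that reasoning the forecaster put the end form a moderate step above the start and the barrier a little under that of the bare ring. The azobenzene unit and the far piperazine ring counted as remote spectators, adding only a little torsional cost at the substituted carbons.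

What did the calculation find? The ring sets out as a chair and ends as a boat-like form, and the path starts from this chair, which need not be the lower one. The total pucker of the ring moves from 0.53 Å through 0.58 Å in the transition structure to 0.76 Å. A turn about C8-C2 comes with the motion. Gas-phase electronic energy is meant, counted from the first minimum, if nothing else is said. Leaving the chair takes a climb of 7.1 kcal/mol in electronic energy to the saddle point, alongside a free energy barrier of 7.3 kcal/mol at 298 K (low modes treated after Grimme). The barrier comes from one starting conformer. How did the forecast fare on the barrier? The guess for the barrier in electronic energy, 9.8 kcal/mol, lay 2.7 kcal/mol too high. The potential mimics ωB97M-V/def2-TZVPD. And the end form? Counted from the start, the final form is 3.7 kcal/mol higher in electronic energy, and in free energy at 298 K, end minus start is 3.4 kcal/mol. From there you face a barrier of 3.4 kcal/mol in electronic energy for the way back. The guess for the end minus the start in electronic energy, 4.0 kcal/mol, came out 0.3 kcal/mol too high. This is the first leg of a ring inversion; the way on to the other chair was not computed.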